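Start with the dimethylamide end, a carbonyl carbon joined to a nitrogen that carries a pair of methyl groups, for that is what moves in both of these compounds. Molecule A is `C(=O)(OC)c1ccc2c(c1)NC(=O)/C2=C(\Nc1cc2c[c:3]([C:2]([N:4]([CH3:1])[CH3:6])=[O:5])[nH]c2cc1)c1ccccc1` and molecule B is `C1CCCC1CN1c2c(/C(=[CH:10]\[C:9](=[O:7])[N:12]([CH3:11])[CH3:8])C1=O)cccc2F`. The step, each time, is a rotation about the carbon-nitrogen bond in a tertiary amide. At the moving part the drawings are alike: carbonyl, nitrogen and both methyl groups appear on each. They part at the carbon that holds the carbonyl. In molecule A, C2 hangs on C3, a carbon of the indole ring beside the ring nitrogen. The benzene ring of that indole carries an amino link to an alkene carbon bearing a phenyl group, and that alkene runs into an oxindole with a methyl ester on its benzene ring. In molecule B, C9 hangs on C10, an alkene carbon with a single hydrogen, and that alkene runs straight into the lactam ring of an oxindole. This oxindole has fluorine on its benzene ring and a cyclopentylmethyl group on its nitrogen. The origin of the energies and coordinates is the neural network potential OrbMol v2.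

Take molecule A first, and read the methyl groups before anything else. Before the turn C6 of molecule A stands on the side of O5, and after the turn C1 does. C6 and C1 of molecule A are alike in the drawing, so any gap between the ends comes from the shape of the rest. Before the turn the torsion O5-C2-N4-C1 of molecule A is about 150°, at the saddle point 61°, after the turn about 0°, and the torsion O5-C2-N4-C6 of molecule A goes from about 0° before the turn to -61° in the transition structure and to about -150° after the turn. At the saddle point C6 and C1 of molecule A straddle the carbonyl plane and lean toward O5. Now read the bonds around the carbonyl. Before the turn C2-N4 of molecule A is 1.37 Å, at the transition state 1.45 Å, after the turn 1.37 Å. What does the nitrogen do on the way? The total of the bond angles around N4 of molecule A goes from 354° before the turn to about 330° at the transition state and to 354° after the turn. Before the turn C2-C3 of molecule A is 1.49 Å, at the transition state 1.46 Å, after the turn 1.49 Å, and before the turn C2-O5 of molecule A is 1.22 Å, at the saddle point 1.21 Å, after the turn 1.22 Å. A turn about C3-C2 of molecule A comes with the motion. With the geometry read, turn to the energies. Numbers mean gas-phase electronic energy, measured from the starting minimum. The turn costs an 8.9 kcal/mol barrier for molecule A. One starting conformer of each molecule was followed. The end of molecule A lies at 0.3 kcal/mol against the start, which counts as level.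

Molecule B gets the same reading, this time around the alkene neighbour. The side of O7 of molecule B is held by C8 before the turn and by C11 after the turn. The drawing makes C8 and C11 of molecule B equivalent: the two ends differ only in how the rest is folded. C9-N12 of molecule B moves from 1.36 Å through 1.44 Å at the saddle point to 1.36 Å. A turn about C9-C10 of molecule B comes with the motion. Getting across asks for a climb of 17.4 kcal/mol to the saddle point for molecule B. End minus start of molecule B is 0.0 kcal/mol, too little to call one the lower. Each molecule has one located saddle point here, and more may exist. Keep in mind where these energies come from when you quote them to the team. The potential stands in for ωB97M-V in def2-TZVPD. Now put the pair side by side. From molecule A to molecule B the barrier goes up by 8.5 kcal/mol. Recall the neighbours of the carbonyl carbon: an indole ring carbon at C3 and an alkene carbon at C10, each with its own long tail behind it. These are different molecules, so a gap in barrier need not come from the axis alone.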